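`C[N:4]=[C:2]=NC1CCC1.C[C:8](=[O:5])[OH:6]`

On the left of the drawing, a methyl group sits on N4 and a cyclobutyl group on the other nitrogen of the carbodiimide, and a methyl group sits on C8 of acetic acid: `C[N:4]=[C:2]=NC1CCC1.C[C:8](=[O:5])[OH:6]>>C[NH:4]/[C:2](=N/C1CCC1)[O:5][C:8](C)=[O:6]`. As drawn, from left to right, this step is an addition of a carboxylic acid to a carbodiimide over a ring of six, giving the O-acylisourea.

The left side holds two separate molecules, the carbodiimide `C[N:4]=[C:2]=NC1CCC1` and the acid `C[C:8](=[O:5])[OH:6]`. In the carbodiimide, C2 stands between the two nitrogens and carries a double bond to each. In the acid, C8 bears O5 as its carbonyl oxygen and O6 as its hydroxyl oxygen, and H6 is the hydrogen on O6. The right side is the single molecule `C[NH:4]/[C:2](=N/C1CCC1)[O:5][C:8](C)=[O:6]`, and neither side carries a formal charge. Two bonds are new on that side: C2-O5 forms between the central carbon and the acid's carbonyl oxygen, and N4-H6 forms between the methyl-bearing nitrogen and the acid's hydrogen. One bond is gone: O6-H6 breaks. In the drawn product, N4-C2 drops to a single bond and O5-C8 drops to a single bond, while C8-O6 rises to a double bond. O5 now bridges C2 and C8, and O6 is the carbonyl oxygen on C8. N4 carries the former H6 as a new substituent beside its methyl group.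

Throughout this class two molecules become one; the two reaction energies told here are taken between the separate, relaxed molecules of the two sides, as the product side's energy less the reactant side's; energies, geometries and harmonic frequencies alike come from B3LYP-D3(BJ)/def2-SVP, gas phase; 298.15 K, every species an ideal gas at 1 atm. In electronic energy the reaction energy is -21.1 kcal/mol, in free energy -6.0 kcal/mol: this step's correction comes to +15.1 kcal/mol. Two molecules end as one, so free motion has turned into vibration: the entropy term alone comes to +13.2 kcal/mol; the rest of the correction, +1.9 kcal/mol, is zero-point energy and thermal enthalpy. Whatever the class, over 22,021 computed steps in which two molecules become one, the largest with 28 non-hydrogen atoms, around a median of +18.1 kcal/mol, four in five of the corrections lie from +16.1 kcal/mol to +19.7 kcal/mol; for a step whose class is not counted, that gives: electronic reaction energy plus 18.1 kcal/mol, margin 2.0 kcal/mol. That margin comes from the classes counted, most of them cycloadditions, and does not hold for every class: many steps that join two molecules add only about 15 kcal/mol. For the 49 steps counted in this class alone the correction has a median of +15.1 kcal/mol and spans +14.5 kcal/mol to +16.5 kcal/mol in four cases of five; this step lies inside that range. To estimate the reaction energy in free energy of a further step of this class, add 15.1 kcal/mol to its electronic reaction energy and allow 1.4 kcal/mol, that range's farthest reach from its median; both margins are on the correction between the two kinds of energy, neither on the level's own error. On this step the coarser rule gives -3.0 kcal/mol against -6.0 kcal/mol computed: 3.0 kcal/mol apart, outside the coarser rule's margin of 2.0 kcal/mol. The class's rule on this step: -21.1 kcal/mol plus 15.1 kcal/mol gives -6.0 kcal/mol, which is the computed value to the tenth; here the class's rule comes nearer.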